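`C1CCC([C:5]([CH:8]=[C:9]=[O:2])=[O:1])C1.FC(F)(F)[CH:6]=[O:7]`

Read from the structures as drawn, a cyclopentyl ring sits on C5, the ketone carbon of the oxoketene, and a trifluoromethyl group sits on C6, the aldehyde carbon of its partner: `C1CCC([C:5]([CH:8]=[C:9]=[O:2])=[O:1])C1.FC(F)(F)[CH:6]=[O:7]>>FC(F)(F)[C@H:6]1[O:1][C:5](C2CCCC2)=[CH:8][C:9](=[O:2])[O:7]1`. As drawn, from left to right, this step is a [4+2] cycloaddition of an alpha-oxoketene with a carbonyl compound to a 1,3-dioxin-4-one. In `[O:2]=[C:9]=[CH:8][C:5](=[O:1])C1CCCC1` the chain runs from the cyclopentyl ring to C5, which carries the ketone oxygen O1, then to C8, which carries one hydrogen, and on to C9, the ketene carbon, doubly bound to both C8 and O2. In `[O:7]=[CH:6]C(F)(F)F` C6 carries one hydrogen and the trifluoromethyl group and is doubly bound to O7. The four atoms O1, C5, C8 and C9 of the oxoketene and the two atoms C6 and O7 of the aldehyde are the ones that enter the new ring. Two bonds form: O1-C6 joins the ketone oxygen to the aldehyde carbon, and C9-O7 joins the aldehyde oxygen to the ketene carbon. C6-O7 drops to a single bond, O1-C5 drops to a single bond, and C8-C9 drops to a single bond. C5-C8 rises to a double bond. The bonds within the cyclopentyl ring and the trifluoromethyl group stand outside these changes. What is new in `[O:2]=[C:9]1[CH:8]=[C:5](C2CCCC2)[O:1][C@H:6](C(F)(F)F)[O:7]1` is a six-membered ring with O1 and O7 as its two oxygens. C6 lies between them as a stereocentre, drawn with one configuration and bearing its hydrogen and the trifluoromethyl group, while C9 now bears O7 beside its carbonyl oxygen O2. Both barriers are electronic energies in the gas phase, counted from the complex of the two partners, on geometries from B3LYP-D3(BJ)/def2-SVP. Counted from the separated molecules this step's barrier at M06-2X/def2-TZVP is 2.4 kcal/mol: the two first bind to a complex 7.6 kcal/mol below them, and it is from that complex that the climb to the saddle point starts; so the barriers here count from it. The barrier of this step: 10.0 kcal/mol at M06-2X/def2-TZVP; 8.8 kcal/mol at ωB97M-V/def2-TZVP; the move, -1.2 kcal/mol. Over 248 steps of the class, computed alike, that change has a median of -1.1 kcal/mol; its middle eight tenths run from -1.5 kcal/mol to -0.7 kcal/mol: this step lies inside that span. In eight of ten or more of these steps the class's median, added to the barrier at M06-2X/def2-TZVP, gave the barrier at ωB97M-V/def2-TZVP to within 0.4 kcal/mol: on a next step of the class computed alike allow for that much. For this step the sum is 8.9 kcal/mol and the barrier at ωB97M-V/def2-TZVP 8.8 kcal/mol: 0.1 kcal/mol apart, within the allowance; taken as it is, the barrier at M06-2X/def2-TZVP misses that at ωB97M-V/def2-TZVP by 1.2 kcal/mol; this step is one of the 248 steps counted.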